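`C[Se@:4]([C@@H:1](C#N)[CH3:2])=[O:9]`

Five atoms carry the whole change: C1, C2, H2, O9 and Se4 form the ring of reacting atoms at the saddle point. In the reactant `C[Se@:4]([C@@H:1](C#N)[CH3:2])=[O:9]` the selenium atom Se4 holds a methyl group, the oxygen atom O9 and the carbon atom C1. C1 in turn bears the cyano group and the methyl carbon C2, and H2 is one of the hydrogens on C2. The products are `N#C[CH:1]=[CH2:2]` and `C[Se:4][OH:9]`. Reading one side against the other gives the list of changes. H2-C2 breaks and H2-O9 forms, so the hydrogen passes from carbon to oxygen. C1-Se4 breaks, which sets the selenium fragment free as a molecule of its own. C2-C1 rises to a double bond, and Se4-O9 drops to a single bond. All of this happens in the same step.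

The structures say which bonds change; they leave the energies open. How high is the climb to this saddle point? How does the energy of the two separate products stand against that of the reactant? And how much does each number move when another level is applied to the optimised structures? For the convention of the energies, the level is B3LYP-D3(BJ)/def2-SVP in the gas phase and the energies are given in electronic energy, unless something else is named; a barrier is counted from the reactant at its lowest located minimum.

The calculation gives a 16.1 kcal/mol barrier in electronic energy above the reactant at its lowest located minimum at B3LYP-D3(BJ)/def2-SVP in the gas phase. For the balance of the step it gives a reaction energy of 2.5 kcal/mol in electronic energy between the separate, relaxed molecules of the two sides at B3LYP-D3(BJ)/def2-SVP in the gas phase.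

The next level in turn is a single-point evaluation, for which the calculation gives a 21.2 kcal/mol barrier in electronic energy above the reactant at its lowest located minimum at PBE0-D3(BJ)/def2-TZVP//B3LYP-D3(BJ)/def2-SVP in the gas phase. Set against the geometry's own level, going from B3LYP-D3(BJ)/def2-SVP to PBE0-D3(BJ)/def2-TZVP//B3LYP-D3(BJ)/def2-SVP, in electronic energy in the gas phase, raises the barrier, counted from the reactant at its lowest located minimum, by 5.2 kcal/mol. The balance of the step comes out as a reaction energy of 8.1 kcal/mol in electronic energy between the separate, relaxed molecules of the two sides at PBE0-D3(BJ)/def2-TZVP//B3LYP-D3(BJ)/def2-SVP in the gas phase.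

The remaining level is applied in the same way, and the calculation gives a 22.3 kcal/mol barrier in electronic energy above the reactant at its lowest located minimum at ωB97X-D/def2-SVP//B3LYP-D3(BJ)/def2-SVP in the gas phase. Here going from B3LYP-D3(BJ)/def2-SVP to ωB97X-D/def2-SVP//B3LYP-D3(BJ)/def2-SVP, in electronic energy in the gas phase, raises the barrier, counted from the reactant at its lowest located minimum, by 6.2 kcal/mol. For the two separated products against the reactant, the calculation gives a reaction energy of 1.9 kcal/mol in electronic energy between the separate, relaxed molecules of the two sides at ωB97X-D/def2-SVP//B3LYP-D3(BJ)/def2-SVP in the gas phase.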